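`[cH:3]1[cH:1][n:2][n:7][cH:5][n:8]1.[CH2:6]=[CH2:11]>>[CH:3]1=[N:8][C@@H:5]2[N:7]=[N:2][C@H:1]1[CH2:6][CH2:11]2`

`[cH:3]1[cH:1][n:2][n:7][cH:5][n:8]1.C[CH:11]=[CH2:6]>>C[C@@H:11]1[C@@H:5]2[N:7]=[N:2][C@@H:1]([CH:3]=[N:8]2)[CH2:6]1`

Each of the two reactions drawn here, read from left to right, is a Diels-Alder reaction of an azine with an alkene or allene.

The single change between the two structures lies at C11 of the alkene, which bears a hydrogen in the hydrogen member and a methyl group in the methyl member. The alkene is ethene in the hydrogen member and propene in the methyl member. The azine is the same in both: a six-membered triazine ring with N2 and N7 adjacent and N8 separated from N7 by C5. In both reactions two bonds form, C1-C6 and C5-C11, and no bond breaks outright as drawn. N2-N7 and C3-N8 rise to double bonds, while C1-N2, N7-C5, C3-C1, C5-N8 and C6-C11 each drop to a single bond. The methyl group stands on a reacting atom: C11, where the new bond to C5 forms. Each product is a bicycle in which C1 and C5 are linked by three two-atom bridges: N2 and N7, C3 and N8, C6 and C11. In the product of the methyl member, the methyl group stays on C11.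

No lower barrier is named where the two lie within 1.0 kcal/mol; the zero of both barriers is the separated molecules; both media use one set of geometries, optimised in the gas phase; electronic energy and the level B3LYP-D3(BJ)/def2-SVP apply to every barrier here.

The barriers in the gas phase are 14.9 kcal/mol for the hydrogen member and 16.1 kcal/mol for the methyl member; between the two lies a gap of 1.2 kcal/mol, the hydrogen member being the lower.

In a conductor-like polarizable continuum model of acetonitrile one finds a barrier of 14.8 kcal/mol for the hydrogen member and of 16.0 kcal/mol for the methyl member: the hydrogen member has the lower barrier, by 1.2 kcal/mol.

Going from the gas phase to the conductor-like model of acetonitrile, the barrier of the hydrogen member moves by -0.1 kcal/mol, that of the methyl member by -0.1 kcal/mol: taken as the methyl member's barrier less the hydrogen member's, the gap is +1.2 kcal/mol before the change and after, the same to the tenth.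

Taking the counted pairs of the class together, 406 pairs of 314 reactions, the sizes of the moves have these medians: 1.1 kcal/mol for a barrier, 0.7 kcal/mol for a gap; for eight of ten gaps the move is 1.4 kcal/mol or less; of the 254 pairs whose gap is called in the gas phase, the order in the conductor-like model of acetonitrile is the same in 192, the reverse in 5 and too close to call in 57; the count takes in this pair too.

Turning to a further pair of the class, what the gap is in the gas phase serves as the estimate in the conductor-like model of acetonitrile, and eight of ten stay within 1.4 kcal/mol of that; a barrier by itself moves by 1.1 kcal/mol in the median, more than a gap (0.7 kcal/mol) but less than twice as far; the 1.4 kcal/mol comes from the spread of the gaps' moves and says nothing of the error of the continuum model.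

With 0.0 kcal/mol, the move of this pair's gap lies within the allowance of 1.4 kcal/mol; the order of the two holds, with the hydrogen member the lower in the gas phase as in the conductor-like model of acetonitrile.

How often such an estimate holds was counted on some computed cases of the class; for further cases it may hold less often.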